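`[H]/N=[CH:1]/[C:5](O)=[C:6](\N)O`

A: Two bonds have to change hands: C1-H1 breaks and C6-H1 forms. Look at the hydroxy member, `[H]/N=[CH:1]/[C:5](O)=[C:6](\N)O>>N=[C:1]=[C:5](O)[CH:6](N)O`. In the reactant H1 sits on C1, the imine carbon; in the product it sits on C6.

B: C1 and C6 are both bonded to C5. With H1 that gives a ring of four reacting atoms at the saddle point. What happens to the carbon skeleton between the two pictures?

A: C6-C5 drops to a single bond, and C5-C1 rises to a double bond. In the product C1 holds two double bonds, one to nitrogen and one to C5.

B: And the second member?

A: The methyl member is `[H]/N=[CH:1]/[C:5](O)=[C:6](/C)N>>C[CH:6](N)[C:5](O)=[C:1]=N`. The one change is the group on C6: hydroxy in one reactant, methyl in the other. The amino group on C6 and the hydroxy group on C5 are there in both.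

B: Then the varied group stands directly on the atom that receives H1. How high is each barrier, and what does the swap do to it? Name your conventions before any energy.

A: For all that comes now, unless something else is named, an energy here is an electronic energy at B3LYP-D3/TZVP in the gas phase, and a barrier is counted from the reactant as the data set optimised it on its own. The energies are the RGD1 data set's own, at B3LYP-D3/TZVP; the set assigned each saddle point to its reaction with a trained classifier and reports no path followed from any of them at a DFT level; bond orders and charges are ours, at B3LYP-D3(BJ)/def2-SVP on the data set's geometries. The calculation gives a clear statement on the swap: from the methyl member to the hydroxy member the barrier in electronic energy at B3LYP-D3/TZVP in the gas phase (above the reactant as the data set optimised it on its own) goes down by 3.9 kcal/mol, from 71.1 kcal/mol to 67.2 kcal/mol.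

B: Now the two saddle points. The group stands on C6. The bond to ask about is C6-H1, then C1-H1. How far has each come?

A: A word on the quantities: charges are IAO charges and bond orders are Wiberg bond orders in the IAO basis, at B3LYP-D3(BJ)/def2-SVP on the data set's geometries. On the shares of the two bonds, the two members are about the same in the mean share of their change in bond order that the two forming and breaking bonds have made and the synchronicity, all at the transition state. On the position, the transition state is central in both members.

B: What differs, then? Begin with the substituted carbon itself.

A: For the carbon that receives the hydrogen, the calculation gives that the charge on C6 at the transition state of the hydroxy member, 0.31 e, is more positive than that at the transition state of the methyl member, 0.14 e.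

B: And the hydrogen in the four-membered ring? What charge does it carry?

A: On the hydrogen, the charge on H1 at the transition state of the methyl member, 0.05 e, is more positive than that at the transition state of the hydroxy member, 0.01 e.

B: That leaves the carbon that gives it up.

A: For that atom, the charge on C1 at the transition state of the methyl member, 0.01 e, is more negative than that at the transition state of the hydroxy member, 0.04 e.

B: Last question: what do the two products cost in energy?

A: By the calculation, the reaction energy in electronic energy at B3LYP-D3/TZVP in the gas phase (between the molecules of the two sides, each as the data set optimised it on its own) for the methyl member, 19.3 kcal/mol, is lower than that for the hydroxy member, 21.3 kcal/mol.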